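`C[C:2](=[CH2:8])[N:1](O)[C:5](N)=O`

Student: What does it do to this rearrangement if the methyl group on N1 is replaced by a hydroxy group?

Begin with what the two reactions share. In both reactants N1 carries the carbamoyl carbon C5 and the propenyl carbon C2, and C2 holds a double bond to the methylene carbon C8. In both products C5 is bonded to C8. So N1-C5 breaks, C5-C8 forms, C2-C8 drops to a single bond and N1-C2 rises to a double bond. The reacting atoms N1, C2, C8 and C5 form a ring of four atoms at the saddle point. The hydroxy member is `C[C:2](=[CH2:8])[N:1](O)[C:5](N)=O>>C/[C:2]([CH2:8][C:5](N)=O)=[N:1]/O`, the methyl member `C[C:2](=[CH2:8])[N:1](C)[C:5](N)=O>>C/[C:2]([CH2:8][C:5](N)=O)=[N:1]/C`.

The one change sits on N1 itself, an atom that gives up a bond. What is open? How high is each barrier? How long are the two changing bonds at each saddle point, and how far has each come? Where does each reaction energy stand?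

For the energies, the level is B3LYP-D3/TZVP in the gas phase and the energies are given in electronic energy, unless something else is named; a barrier is counted from the reactant as the data set optimised it on its own. The energies are the RGD1 data set's own, at B3LYP-D3/TZVP; the set assigned each saddle point to its reaction with a trained classifier and reports no path followed from any of them at a DFT level; bond orders and charges are ours, at B3LYP-D3(BJ)/def2-SVP on the data set's geometries. On the barrier, the calculation finds that from the methyl member to the hydroxy member the barrier in electronic energy at B3LYP-D3/TZVP in the gas phase (above the reactant as the data set optimised it on its own) goes down by 17.5 kcal/mol, from 80.1 kcal/mol to 62.6 kcal/mol.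

Now the two saddle points, one bond at a time. The varied group stands on N1. The bond to ask about next is the one that N1 gives up: C5-N1 at the transition state of the methyl member, 2.20 Å, and N1-C5 at the transition state of the hydroxy member, 2.20 Å, are about the same. Then the new carbon-carbon bond: C8-C5 at the transition state of the methyl member, 2.39 Å, is shorter than C5-C8 at the transition state of the hydroxy member, 2.43 Å.

How far has each bond changed? Here the bond orders are of Wiberg's kind, in the IAO basis, at B3LYP-D3(BJ)/def2-SVP on the data set's geometries. Within each member, at the transition state of the hydroxy member, N1-C5 is further along than C5-C8, and at the transition state of the methyl member, C8-C5 is less advanced than C5-N1. Averaged over the two bonds, the mean share of their change in bond order that the two forming and breaking bonds have made at the transition state of the methyl member, 50%, and that at the transition state of the hydroxy member, 48%, are about the same. On position, the transition state is central in both members. How evenly do the bonds change? By the computed bond orders, the synchronicity at the transition state of the methyl member, 0.37, and that at the transition state of the hydroxy member, 0.32, are about the same.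

What remains is the product side of each member: the reaction energy in electronic energy at B3LYP-D3/TZVP in the gas phase (between the molecules of the two sides, each as the data set optimised it on its own) for the hydroxy member, -14.6 kcal/mol, is lower than that for the methyl member, 0.6 kcal/mol.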